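The cyclopropyl member: `C[C:3](=O)[O:1]/[CH:9]=[C:4](/C1CC1)[C:5](C)=[O:2]>>C[C:3](=O)[O:2]/[C:5](C)=[C:4](/C1CC1)[CH:9]=[O:1]`. The cyanomethyl member: `C[C:3](=O)[O:1]/[CH:9]=[C:4](/CC#N)[C:5](C)=[O:2]>>C[C:3](=O)[O:2]/[C:5](C)=[C:4](/CC#N)[CH:9]=[O:1]`.

As drawn, from left to right, either reaction is a 1,5-shift of an acyl group between the two oxygens of an enol ester of a 1,3-dicarbonyl compound.

One change separates the two structures, and it is the group on C4: the cyclopropyl member has a three-membered carbon ring there, attached through one ring carbon, and the cyanomethyl member has a methylene carrying a cyano group. All the rest is common to both. Each reactant is an enol acetate. C9 bears one hydrogen and O1, O1 bears the acetyl carbon C3, and C9 is double-bonded to C4. C4 also holds C5, a ketone carbon with a methyl group and the carbonyl oxygen O2.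

In both reactions O2-C3 forms and O1-C3 breaks. As drawn, C5-C4 rises to a double bond, C9-O1 rises to a double bond, O2-C5 drops to a single bond and C4-C9 drops to a single bond.

Note on position: C4 is bonded to neither O1, O2 nor C3. C9 and C5 stand between it and the two oxygens, so the changed group is further off from the bonds that form and break, on neither end of them and on no atom next to one.

Each product is again an enol acetate, now at the other end: C5 bears O2 and its methyl group, O2 bears the acetyl group, C5 is double-bonded to C4, and C9 is an aldehyde carbon with O1 as its carbonyl oxygen.

The barriers are told in electronic energy, in the gas phase; the zero of both barriers is the reactant at its lowest located minimum; two barriers that lie 1.0 kcal/mol or less apart count as too close to call; one set of geometries, from B3LYP-D3(BJ)/def2-SVP, serves both levels.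

At B3LYP-D3(BJ)/def2-SVP the barrier is 15.4 kcal/mol for the cyclopropyl member and 18.0 kcal/mol for the cyanomethyl member: the two lie 2.6 kcal/mol apart, and the cyclopropyl member has the lower barrier.

At B3LYP-D3(BJ)/def2-TZVP, the cyclopropyl member has a barrier of 15.2 kcal/mol and the cyanomethyl member one of 17.9 kcal/mol, a gap of 2.7 kcal/mol with the cyclopropyl member as the lower.

Set against B3LYP-D3(BJ)/def2-SVP, B3LYP-D3(BJ)/def2-TZVP moves the cyclopropyl member's barrier by -0.2 kcal/mol and the cyanomethyl member's by -0.1 kcal/mol: the gap (the cyanomethyl member's barrier less the cyclopropyl member's) goes from +2.6 kcal/mol to +2.7 kcal/mol and so moves by 0.1 kcal/mol.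

Taking the counted pairs of the class together, 311 pairs of 235 reactions, by size, the median move is 0.3 kcal/mol for a barrier and 0.3 kcal/mol for a gap, and eight gaps of ten move by 0.7 kcal/mol or less; 175 of the pairs have a gap that is called at B3LYP-D3(BJ)/def2-SVP: at B3LYP-D3(BJ)/def2-TZVP the order is kept in 144 of these, turned round in none and too close to call in 31; the count holds this pair too.

If a further pair of this class is in question, the estimate of the gap at B3LYP-D3(BJ)/def2-TZVP is the gap at B3LYP-D3(BJ)/def2-SVP, to within 0.7 kcal/mol in eight cases of ten; against a gap's 0.3 kcal/mol, a barrier's own median move is 0.3 kcal/mol: no more; these numbers are on the change of level alone, not on how true either level is.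

This pair's gap moves by 0.1 kcal/mol, within the 0.7 kcal/mol that eight of ten keep; the order of the two holds, with the cyclopropyl member the lower at B3LYP-D3(BJ)/def2-SVP as at B3LYP-D3(BJ)/def2-TZVP.

How often such an estimate holds was counted on some computed cases of the class; for further cases it may hold less often.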